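`Br[C:9]([CH:7]=[CH2:3])=[CH2:6].FC(F)(F)c1cccc(C[CH:8]=[O:2])c1`

Notes on one step. Bromine sits on C9, an inner carbon of the diene, and C9 is doubly bonded to the methylene end C6. Its other neighbour, C7, is doubly bonded to the other methylene end, C3. The aldehyde carbon C8 holds O2, one hydrogen and a methylene linked to a benzene ring, and the trifluoromethyl group stands on that ring, meta to the methylene. As drawn: `Br[C:9]([CH:7]=[CH2:3])=[CH2:6].FC(F)(F)c1cccc(C[CH:8]=[O:2])c1>>FC(F)(F)c1cccc(C[C@@H:8]2[CH2:6][C:9](Br)=[CH:7][CH2:3][O:2]2)c1`. The step drawn here, read from left to right, is a hetero-Diels-Alder reaction of a diene with a heterodienophile.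

Two bonds form, C6-C8 and C3-O2. C8-O2, C6-C9 and C7-C3 each drop to a single bond, and C9-C7 rises to a double bond. The product ring has six atoms, O2 among them, and the bromine stays on C9.

The forecaster reasoned that an aldehyde with no acid or metal present would be a poor partner for a neutral diene. It reasoned that the bromine on C9 would do little to the diene. The forecaster thought the methylene spacer would insulate the trifluoromethyl group. The forecaster concluded that neither group should help the pair. One would expect a barrier above that of a simple all-carbon cycloaddition. The forecaster reasoned that two sigma bonds replacing two pi bonds should release energy. It expected a smaller gain than for an all-carbon ring closure because the carbonyl pi bond should be stronger than an alkene pi bond.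

Now the energies: the level is ωB97M-V/def2-TZVP//B3LYP-D3(BJ)/def2-SVP in the gas phase, the energies are given in electronic energy and a barrier is counted from the separated molecules, unless something else is named. The calculation gives a barrier of 23.2 kcal/mol at ωB97M-V/def2-TZVP//B3LYP-D3(BJ)/def2-SVP in the gas phase, in electronic energy, above the separated molecules. The blind forecast of 28.0 kcal/mol for the barrier in electronic energy above the separated molecules at ωB97M-V/def2-TZVP//B3LYP-D3(BJ)/def2-SVP in the gas phase was 4.8 kcal/mol too high.

Next on the ladder stands a barrier of 25.2 kcal/mol at ωB97M-V/def2-TZVP//B3LYP-D3(BJ)/def2-SVP in the gas phase, in electronic energy with zero-point energy, above the separated molecules. Enthalpy comes with a barrier of 24.3 kcal/mol at ωB97M-V/def2-TZVP//B3LYP-D3(BJ)/def2-SVP in the gas phase, in enthalpy, above the separated molecules. The harmonic treatment of free energy has a barrier of 39.5 kcal/mol at ωB97M-V/def2-TZVP//B3LYP-D3(BJ)/def2-SVP in the gas phase, in free energy (harmonic, 1 atm), above the separated molecules.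

The treatment of low modes after Grimme gives each vibration an entropy between that of a harmonic oscillator and that of a free rotor, closer to the rotor the softer the vibration, while zero-point energy and enthalpy stay harmonic. That treatment shows a barrier of 40.3 kcal/mol at ωB97M-V/def2-TZVP//B3LYP-D3(BJ)/def2-SVP in the gas phase, in free energy (low modes after Grimme, 1 atm), above the separated molecules. The change of standard state leaves a barrier of 38.4 kcal/mol at ωB97M-V/def2-TZVP//B3LYP-D3(BJ)/def2-SVP in the gas phase, in free energy (low modes after Grimme, 1 M), above the separated molecules. Its harmonic counterpart is a barrier of 37.6 kcal/mol at ωB97M-V/def2-TZVP//B3LYP-D3(BJ)/def2-SVP in the gas phase, in free energy (harmonic, 1 M), above the separated molecules.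

Where the step leads: the ring is the end of the path. The path ends at a -24.2 kcal/mol reaction energy at ωB97M-V/def2-TZVP//B3LYP-D3(BJ)/def2-SVP in the gas phase, in electronic energy, between the minima at the two ends of the path. The same two minima show a -21.3 kcal/mol reaction energy at B3LYP-D3(BJ)/def2-SVP in the gas phase, in electronic energy, between the minima at the two ends of the path. The separated partners show a -30.2 kcal/mol reaction energy at ωB97M-V/def2-TZVP//B3LYP-D3(BJ)/def2-SVP in the gas phase, in electronic energy, between the separate, relaxed molecules of the two sides. The blind forecast of -19.0 kcal/mol for the reaction energy in electronic energy between the separate, relaxed molecules of the two sides at ωB97M-V/def2-TZVP//B3LYP-D3(BJ)/def2-SVP in the gas phase was 11.2 kcal/mol too high.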